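`CN(C)[c:5]1nc[cH:9][n:8][n:1]1.c1coc(C[C:7]#[CH:6])n1`

The bonds to make are C5-C6 and C9-C7, the bonds to break are C5-N1 and N8-C9, and all four stand in this reaction: `CN(C)[c:5]1nc[cH:9][n:8][n:1]1.c1coc(C[C:7]#[CH:6])n1>>CN(C)[c:5]1nc[cH:9][c:7](Cc2ncco2)[cH:6]1.[N:8]#[N:1]`. In the six-membered ring of `CN(C)[c:5]1nc[cH:9][n:8][n:1]1`, C5 carries the dimethylamino group, N1 and N8 are neighbours, and C5 and C9 stand three bonds apart around the ring. In `[CH:6]#[C:7]Cc1ncco1`, C6 is the terminal alkyne carbon and C7 bears the methylene group that links to the oxazole ring. C6 and C7 end up in the six-membered ring of `CN(C)c1cc(Cc2ncco2)ccn1`, and N1 and N8 leave as `N#N`.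

As drawn, from left to right, this step is a Diels-Alder reaction of a triazine or pyridazine with an alkyne in which dinitrogen leaves in the same kinetic step. From the saddle point the path followed at this level leads down to the aromatic ring and dinitrogen and passes the bicyclic adduct's geometry without stopping at a minimum.

How high is the climb to the saddle point? How does that figure move from one kind of energy to the next? What do other levels of theory and a solvent do to it?

All of this needs one convention: the level is ωB97M-V/def2-TZVP//B3LYP-D3(BJ)/def2-SVP in the gas phase and the energies are given in electronic energy, unless something else is named; a barrier is counted from the separated molecules. The calculation finds a barrier of 25.1 kcal/mol in electronic energy above the separated molecules at ωB97M-V/def2-TZVP//B3LYP-D3(BJ)/def2-SVP in the gas phase. That is the figure to hold the others against.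

Now the kind of energy changes while the saddle point stays the same. Next in line comes a barrier of 25.9 kcal/mol in electronic energy with zero-point energy above the separated molecules at ωB97M-V/def2-TZVP//B3LYP-D3(BJ)/def2-SVP in the gas phase. Then there is a barrier of 25.3 kcal/mol in enthalpy above the separated molecules at ωB97M-V/def2-TZVP//B3LYP-D3(BJ)/def2-SVP in the gas phase.

The free energy of activation is the free-energy difference between the saddle point and the starting molecules at a stated temperature and standard state, the quantity that enters the rate constant in transition-state theory. For this step, the computed value is a barrier of 39.5 kcal/mol in free energy (harmonic, 1 atm) above the separated molecules at ωB97M-V/def2-TZVP//B3LYP-D3(BJ)/def2-SVP in the gas phase. Its counterpart at the other standard state is a barrier of 37.6 kcal/mol in free energy (harmonic, 1 M) above the separated molecules at ωB97M-V/def2-TZVP//B3LYP-D3(BJ)/def2-SVP in the gas phase. A different handling of the soft vibrations brings a barrier of 40.4 kcal/mol in free energy (low modes after Grimme, 1 atm) above the separated molecules at ωB97M-V/def2-TZVP//B3LYP-D3(BJ)/def2-SVP in the gas phase. That handling at the other standard state brings a barrier of 38.5 kcal/mol in free energy (low modes after Grimme, 1 M) above the separated molecules at ωB97M-V/def2-TZVP//B3LYP-D3(BJ)/def2-SVP in the gas phase.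

Next the method changes and the structures stay put. On the geometries optimised at B3LYP-D3(BJ)/def2-SVP, the saddle point's and those of the minima on both sides, the barrier in electronic energy above the separated molecules in the gas phase comes to 22.4 kcal/mol at B3LYP-D3(BJ)/def2-SVP, 20.9 kcal/mol at B3LYP-D3(BJ)/6-31G(d), 26.0 kcal/mol at B3LYP-D3(BJ)/def2-TZVP, 19.2 kcal/mol at PBE0-D3(BJ)/def2-SVP and 25.1 kcal/mol at ωB97M-V/def2-TZVP. The plain comparison is with the level that made the geometries. In one case, from B3LYP-D3(BJ)/def2-SVP to B3LYP-D3(BJ)/6-31G(d)//B3LYP-D3(BJ)/def2-SVP the barrier, counted from the separated molecules, falls by 1.5 kcal/mol; both barriers are in electronic energy in the gas phase. In another, from B3LYP-D3(BJ)/def2-SVP to B3LYP-D3(BJ)/def2-TZVP//B3LYP-D3(BJ)/def2-SVP the barrier, counted from the separated molecules, rises by 3.6 kcal/mol; both barriers are in electronic energy in the gas phase. With a different functional, from B3LYP-D3(BJ)/def2-SVP to PBE0-D3(BJ)/def2-SVP//B3LYP-D3(BJ)/def2-SVP the barrier, counted from the separated molecules, falls by 3.2 kcal/mol; both barriers are in electronic energy in the gas phase.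

Solvent comes in at the end, starting with acetonitrile. At B3LYP-D3(BJ)/def2-SVP, in electronic energy, a conductor-like polarizable continuum model of acetonitrile in place of the gas phase raises the barrier, counted from the separated molecules, by 1.4 kcal/mol. In the second treatment, at B3LYP-D3(BJ)/def2-SVP, in electronic energy, the SMD (solvation model based on density) continuum model of acetonitrile in place of the gas phase raises the barrier, counted from the separated molecules, by 3.9 kcal/mol. Turning to toluene, at B3LYP-D3(BJ)/def2-SVP, in electronic energy, a conductor-like polarizable continuum model of toluene in place of the gas phase moves the barrier, counted from the separated molecules, by 0.8 kcal/mol, which counts as about the same. And in the second toluene treatment, at B3LYP-D3(BJ)/def2-SVP, in electronic energy, the SMD (solvation model based on density) continuum model of toluene in place of the gas phase raises the barrier, counted from the separated molecules, by 4.4 kcal/mol.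

Where does the step lead? The step has a reaction energy in electronic energy between the minima at the two ends of the path at B3LYP-D3(BJ)/def2-SVP in the gas phase that comes to -90.5 kcal/mol. It also has a reaction energy in electronic energy between the minima at the two ends of the path at ωB97M-V/def2-TZVP//B3LYP-D3(BJ)/def2-SVP in the gas phase that comes to -94.3 kcal/mol.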